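`C/[C:3](CC#N)=[S+:7]\[O-:8].COC(=O)[CH:2]=[CH2:1]`

How far along its path does the saddle point of this step lie, and where does that place the step among the others of its class?

The groups at the reacting atoms can be read straight from the drawing. C3 carries a methyl group and a cyanomethyl group, so the cyano group stands one carbon away from C3, and C3 is doubly bonded to S7. C2 carries a methyl ester group and one hydrogen, and C1 is a methylene end with no substituent. The whole step as drawn is `C/[C:3](CC#N)=[S+:7]\[O-:8].COC(=O)[CH:2]=[CH2:1]>>COC(=O)[C@@H:2]1[C@@:3](C)(CC#N)[S:7][O:8][CH2:1]1`. The step drawn here, read from left to right, is a 1,3-dipolar cycloaddition of a sulfine (a thiocarbonyl oxide) to an alkene.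

The sulfine `C/[C:3](CC#N)=[S+:7]\[O-:8]` brings C3, S7 and O8 to the step. S7 bears a formal positive charge and O8 a formal negative charge. The alkene `[CH2:1]=[CH:2]C(=O)OC` brings C2 and C1, joined by a double bond, and the carbonyl carbon of the ester is attached directly to C2.

Two bonds form in the same step. C3-C2 joins the substituted carbon of the sulfine to the ester-bearing carbon of the alkene, and O8-C1 joins the oxygen of the sulfine to the methylene end. C3-S7 drops to a single bond, and C2-C1 drops to a single bond. S7-O8 is drawn as a single bond on both sides of the arrow.

The product `COC(=O)[C@H:2]1[CH2:1][O:8][S:7][C@:3]1(C)CC#N` carries no formal charge. Its drawn ring has five atoms, running from C2 to C3, on to S7 and O8, then through C1 and back to C2. In that product C3 holds the methyl group, the cyanomethyl group, S7 and C2, while C2 holds the ester group, one hydrogen, C3 and C1. C1 stands between O8 and C2 as a methylene group. Both C2 and C3 are drawn as stereocentres. The transition state of this step is exo, with the ester carbonyl group s-trans to the C2-C1 double bond, and at the saddle point the reacting atoms form a ring of five atoms.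

How far a bond has come means the share that it has made of its change in Wiberg bond order between the path's two ends; energies are electronic, at B3LYP-D3(BJ)/def2-SVP, in the gas phase, counted from the complex of the two partners. This step's barrier is 17.5 kcal/mol and its reaction energy -28.8 kcal/mol. At the saddle point C3-C2 measures 2.38 Å (bond order 0.30) and O8-C1 measures 1.99 Å (bond order 0.43). The 299 steps of its class, computed alike, have a median of 37% for how far the two forming bonds have come at the saddle point, and eight of ten lie between 33% and 39%; here it is 38% on the mean: this step lies at the upper edge of that span, within a point of its end. These steps split at their median reaction energy, -30.6 kcal/mol: the more downhill half has its saddle points at a median of 36%, the other half at 38%: in this class the bonds have come less far at the saddle points of the more downhill steps; this step is of the less downhill half. Beside two other classes computed alike, from the most downhill on, each with its median reaction energy and the median of how far the bonds have come at its saddle points: 3,848 steps of the kind a Diels-Alder reaction: -34.9 kcal/mol, 35%; this step's own class, 299 steps: -30.6 kcal/mol, 37%; 44 steps of the kind a loss of carbon dioxide from a 1,3,4-oxathiazol-2-one to a nitrile sulfide: +8.6 kcal/mol, 62%. In this step's class the bonds have come within 4 points of the class's median in eight of ten or more of the steps: so much to allow for on a next step of the class; less far the more downhill that next step is. A basis as small as def2-SVP describes oxidised sulfur poorly. On the same geometries the more reliable ωB97M-V/def2-TZVP gives this step a barrier of 25.8 kcal/mol and a reaction energy of -25.2 kcal/mol. At ωB97M-V/def2-TZVP the median reaction energy for this step's class would be about -27 kcal/mol in place of -30.6 kcal/mol. At ωB97M-V/def2-TZVP the median reaction energy for the loss of carbon dioxide from a 1,3,4-oxathiazol-2-one to a nitrile sulfide would be about +18 kcal/mol in place of +8.6 kcal/mol.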